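What a forecaster could see of this step was the drawing alone: the structures, the bonds that change, the level and the medium. What it could not see was any number of the calculation. The reaction as drawn is `CN(C)C(=O)[C:9]1=[CH:10][CH2:4][C:6](C)=[CH:3][CH2:11]1>>CN(C)C(=O)[c:9]1[cH:11][cH:3][c:6](C)[cH:4][cH:10]1.[H][H]`. As drawn, from left to right, this step is a loss of dihydrogen from a cyclohexa-1,4-diene to an arene.

The ring has six members. C4 bears H4 and C11 bears H11, and these two carbons stand opposite each other in the ring. The ring double bonds are drawn between C9 and C10 and between C3 and C6. A methyl group sits on C6 and the dimethylamide group on C9. Two bonds break, H11-C11 and C4-H4, and one forms, H11-H4. The right side of the drawing shows the arene and a hydrogen molecule.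

The forecaster reasoned that H4 and H11 would leave together and that the ring electrons would reorganise in the same event, with no intermediate. The forecaster judged that the two substituents would have a small influence on the breaking bonds, since neither stood on C4 or C11. The forecaster thought that the barrier would be governed by the cost of breaking two carbon-hydrogen bonds and of bringing two hydrogens into a six-centre arrangement. The forecaster expected C4-H4 and H11-C11 to be stretched past a normal length at the transition state but to remain unbroken. It expected H11-H4 to be close to a slightly stretched hydrogen molecule. The forecaster concluded that the transition state would be central, since breaking and forming would have come equally far.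

The energies come first. Here the level is B3LYP-D3(BJ)/def2-TZVP//B3LYP-D3(BJ)/def2-SVP in the gas phase, energies are told in electronic energy and a barrier is measured from the reactant at its lowest located minimum, save where something else is named. Between the reactant and the saddle point lies a barrier of 46.2 kcal/mol above the reactant at its lowest located minimum, in electronic energy at B3LYP-D3(BJ)/def2-TZVP//B3LYP-D3(BJ)/def2-SVP in the gas phase. The blind forecast of 45.0 kcal/mol for the barrier in electronic energy above the reactant at its lowest located minimum at B3LYP-D3(BJ)/def2-TZVP//B3LYP-D3(BJ)/def2-SVP in the gas phase came out 1.2 kcal/mol too low, which counts as a hit. Across the whole step the calculation puts a reaction energy of -1.7 kcal/mol between the separate, relaxed molecules of the two sides, in electronic energy at B3LYP-D3(BJ)/def2-TZVP//B3LYP-D3(BJ)/def2-SVP in the gas phase.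

Next comes the shape of the path. The path has a single stage, and its saddle point has a single imaginary frequency of 1423i cm-1. The motion in that mode is shared among the reacting bonds. H11-H4 makes up 46% of the stretching of the three forming and breaking bonds in the imaginary mode. H11-C11 makes up 27% of the stretching of the three forming and breaking bonds in the imaginary mode, and C4-H4 makes up 26% of the stretching of the three forming and breaking bonds in the imaginary mode.

The optimised geometry turns the question to distances. The forming bond runs to an H11-H4 distance of 0.76 Å at the product end of the path, and the saddle point has an H11-H4 distance of 1.03 Å at the transition state. The forecast of 1.00 Å for H11-H4 came out 0.03 Å too short, which counts as a hit. One breaking bond starts from a C4-H4 distance of 1.11 Å at the reactant end of the path and reaches a C4-H4 distance of 1.51 Å at the transition state. The forecast of 1.50 Å for C4-H4 came out 0.01 Å too short, which counts as a hit. The other breaking bond starts from an H11-C11 distance of 1.11 Å at the reactant end of the path and reaches an H11-C11 distance of 1.49 Å at the transition state. H11-C11 at the transition state, 1.49 Å, and C4-H4, 1.51 Å, are about the same, and along the path C4-H4 and H11-C11 change together.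

Distances leave open how much of each bond remains, and that is a matter of electrons. By bond order is meant the Wiberg bond order in the IAO basis, by charge the IAO charge, at B3LYP-D3(BJ)/def2-SVP. The saddle point has an H11-H4 bond order of 0.43 at the transition state, an H11-C11 bond order of 0.46 and a C4-H4 bond order of 0.45. In the ring, the two bonds drawn double in the reactant stand at a C3-C6 bond order of 1.67 and a C10-C9 bond order of 1.62. At C11 the ring shows a C11-C3 bond order of 1.19 and a C11-C9 bond order of 1.17. At C4 it shows a C6-C4 bond order of 1.16 and a C4-C10 bond order of 1.21.

The charges shift along the way. The hydrogen leaving C11 carries 0.16 e on H11 at the reactant end of the path, then 0.04 e on H11 at the transition state. The hydrogen leaving C4 carries 0.13 e on H4 at the reactant end of the path, then 0.04 e on H4 at the transition state. The ring carbon that gives up H11 starts with -0.25 e on C11 at the reactant end of the path and arrives at -0.14 e on C11 at the transition state. Its counterpart starts with -0.25 e on C4 at the reactant end of the path and arrives at -0.16 e on C4 at the transition state.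

There remains the position of the saddle point on the path. H11-C11 stands at 50% of its change in bond order, and C4-H4 stands at 51% of its change in bond order. At the transition state, C4-H4 and H11-C11 are about equally far along. H11-H4 stands at 44% of its change in bond order at the transition state. On average the three forming and breaking bonds stand at 48% of their change in bond order. The blind forecast that the transition state would be central holds: the saddle point is central. With the geometries unchanged, a better level, ωB97M-V/def2-TZVP, gives this step a reaction energy of +2.8 kcal/mol. In electronic energy the step is therefore uphill, not downhill.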